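`COC(=O)[c:1]1c(=O)o[cH:7][cH:9][cH:5]1.COC(=O)O[CH:2]=[CH2:8]`

Bonds to make: C1-C8 and C7-C2, with none to break outright, in `COC(=O)[c:1]1c(=O)o[cH:7][cH:9][cH:5]1.COC(=O)O[CH:2]=[CH2:8]>>COC(=O)O[C@H:2]1[C@H:7]2OC(=O)[C@:1](C(=O)OC)([CH:5]=[CH:9]2)[CH2:8]1`. As drawn, from left to right, this step is a Diels-Alder reaction of a 2-pyrone with an alkene.

Note to self, get the pyrone straight. `COC(=O)[c:1]1[cH:5][cH:9][cH:7]oc1=O` is a six-membered ring of five carbons and one oxygen. Walking round from C1: the lactone carbonyl carbon, the ring oxygen, C7, C9, C5, and round to C1 again. As drawn, the ring double bonds are C1-C5 and C9-C7, linked by the single bond C5-C9. C1 carries a methyl ester group, sits beside the lactone carbonyl and has no hydrogen. C5, C9 and C7 have one hydrogen each, and C7 also carries the ring oxygen.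

The alkene is `[CH2:8]=[CH:2]OC(=O)OC`, vinyl methyl carbonate. C2 has one hydrogen and the oxygen of the methyl carbonate group; C8 is a plain methylene end. So C1-C8 joins the ester-bearing carbon to that methylene end, and C7-C2 joins the two carbons that each carry an oxygen.

Three drawn double bonds are used up: C1-C5 drops to a single bond, C9-C7 drops to a single bond, C8-C2 drops to a single bond. C5-C9 rises to a double bond.

New in the product `COC(=O)O[C@@H:2]1[CH2:8][C@@:1]2(C(=O)OC)[CH:5]=[CH:9][C@@H:7]1OC2=O`: a six-membered all-carbon ring, C1, C5, C9, C7, C2, C8, with the lactone unit of carbonyl and oxygen bridging C1 and C7. C1 now bears four carbons and no hydrogen, C7 bears the ring oxygen, one hydrogen and two carbons, and C1, C2 and C7 are drawn as stereocentres.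

Barriers from the separated molecules, in electronic energy, in the gas phase, on geometries optimised at B3LYP-D3(BJ)/def2-SVP. +5.7 kcal/mol: by so much this step's barrier moves from B3LYP-D3(BJ)/def2-SVP, 16.9 kcal/mol, to ωB97M-V/def2-TZVP, 22.6 kcal/mol. The 36 steps of its class computed alike show +4.8 kcal/mol in the median for that change, eight of ten between +3.9 kcal/mol and +6.6 kcal/mol: this step lies inside that span. Add the class's median to a barrier at B3LYP-D3(BJ)/def2-SVP: in eight of ten or more of these steps the sum lay within 1.8 kcal/mol of the barrier at ωB97M-V/def2-TZVP; on a next step of the class allow for as much. On this step itself 16.9 kcal/mol with the median added gives 21.7 kcal/mol, 0.9 kcal/mol from the 22.6 kcal/mol at ωB97M-V/def2-TZVP: within that allowance; taken as it is, the barrier at B3LYP-D3(BJ)/def2-SVP misses that at ωB97M-V/def2-TZVP by 5.7 kcal/mol; this step is itself among the 36 steps counted.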